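I begin with the drawing. `[RhH2+:4]<-1<-2(<-[CH:8](=[CH2:1]2)CN[S@+](c2ccc(cc2)C)([O-:6])=NC(Nc2ccc(cc2)Cl)=O)(<-[OH:3]C)<-[P:7](C)(C)c2ccccc2[P:2]1(C)C>>[RhH+:4]<-1([C@@H:8]([CH3:1])CN[S@+](c2ccc(cc2)C)([O-:6])=NC(Nc2ccc(Cl)cc2)=O)(<-[OH:3]C)<-[P:2](C)(C)c2c([P:7]1(C)C)cccc2`
I start at the chlorinated benzene ring. A urea-like arm leads from it to a nitrogen on sulfur. That sulfur also holds O6, a methyl-bearing benzene ring and another nitrogen. From that nitrogen a methylene reaches C8, and C8 carries the alkene end C1. Now I am at Rh4, which holds C8 and C1 side-on, along with H4 and a further hydride. In the starting complex Rh4 holds bis(dimethylphosphino)benzene and methanol. At the start the alkene is already lined up with the bond from Rh4 to H4. The system bears one positive charge in all, and the counterion was left out. What happens here is a hydride shift from a cationic rhodium dihydride to the end carbon of a bound alkene. C1-H4 forms while Rh4-H4 and Rh4-C1 turn into an agostic contact. OrbMol v2 (a neural network potential) supplied both energies and geometries.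

A forecaster went first, and it saw the structures, the kind of step and a remark on the starting form, and no number. It reasoned that a cationic trivalent rhodium holding a pair of hydrides made the insertion easy, with the compact, rigid diphosphine leaving room and methanol acting mostly as a labile spectator. It judged the alkene weakly held and H4 already aligned, so little reorganisation was needed. It sent H4 to C1, the less hindered end, while the metal kept C8, giving a branched alkyl whose side chain the methyl phosphines tolerated. Trading a weak side-on hold and a metal-hydrogen bond for strong carbon-hydrogen and metal-alkyl bonds looked clearly downhill to it, so it placed an early saddle point and a small barrier. It also pictured H4 still firmly on the metal at that saddle point, with its bond to rhodium stretched and the new bond to C1 still long.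

Now the calculation. I follow the hydrogen first. Rh4-H4 reads 1.63 Å at the saddle, against 1.58 Å before the step and 1.85 Å after the step. On Rh4-H4 at the saddle point the forecaster named 1.70 Å, which is 0.07 Å too long. C1-H4 is 1.19 Å after the step. No length is given for C1-H4 at the saddle, where the method is less sure. At the end H4 and C1 are held by Rh4 in an agostic contact, which the drawing leaves out. Next I take the carbons. Rh4-C1 passes from 2.26 Å through 2.24 Å in the transition structure to 2.33 Å. Rh4-C8 is 2.16 Å at the saddle point and 2.07 Å after the step. Before the step C8-C1 is 1.37 Å, at the saddle point 1.42 Å, after the step 1.50 Å. I move on to the phosphorus atoms. Before the step Rh4-P7 is 2.35 Å, at the transition state 2.30 Å, after the step 2.22 Å. Rh4-P2 passes from 2.25 Å before the step to 2.30 Å in the transition state and to 2.34 Å after the step. I glance out along the arm. The distance H3···O6 keeps the value 1.8 Å from start to end. OrbMol v2 approximates ωB97M-V/def2-TZVPD; a small network trained at this level on similar steps corrected its electronic energies. I turn to the energies. Barriers count from the first minimum, in gas-phase electronic energy. I find a saddle point 5.2 kcal/mol above the start. A single initial conformer underlies the barrier. The forecast of 5.0 kcal/mol for the barrier proved 0.2 kcal/mol too low. The end minus the start comes to -0.4 kcal/mol, and the two count as level. At this level of theory the step is less downhill than the forecaster expected. The electronic energies contain no zero-point energy, while a hydrogen moves in this step. Forms with the ligands rearranged were not computed. This is a single step of the cycle, from a complex taken as already formed.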